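`[H]/[N:4]=[C:2](\C)CC.C/[CH:6]=[N:1]/[H]`

Bonds to make: C2-H6 and H1-N4. Bonds to break: C6-H6 and N1-H1. Both hydrogens, H6 and H1, leave `[H]/[N:1]=[CH:6]/C` and end up on `[H]/[N:4]=[C:2](\C)CC`.

Reading the two imines as drawn: C2 bears a methyl and an ethyl group, and N4 carries one hydrogen. C6 bears a methyl group and H6, and N1 bears H1. C2-N4 drops to a single bond. In the product `CC[CH:2](C)[NH2:4]`, C2 carries the methyl group, the ethyl group, the former H6 and the amino group. The C6-N1 link ends as the triple bond of `CC#N`. No atom carries a formal charge on either side.

At the saddle point the reacting atoms form a ring of six atoms: C2, H6, C6, N1, H1 and N4. That saddle point and the minima on both sides were optimised at B3LYP-D3(BJ)/def2-SVP in gas phase. Every other level here is a single-point energy on those structures.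

What I want on record for later: how high is the barrier at the level that found the geometry, what is the reaction energy there, and how far do both numbers differ at the other levels? Keep the level's name attached to every barrier copied out of these notes.

What follows is electronic energy at B3LYP-D3(BJ)/def2-SVP in the gas phase wherever nothing else is named, with each barrier counted from the separated molecules. Between the two imines and the saddle point, the calculation places a barrier of 23.6 kcal/mol in electronic energy above the separated molecules at B3LYP-D3(BJ)/def2-SVP in the gas phase. Across the whole step to the two products, there is a reaction energy in electronic energy between the separate, relaxed molecules of the two sides at B3LYP-D3(BJ)/def2-SVP in the gas phase that comes to -9.0 kcal/mol.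

Two other levels remain, and I take them one at a time, by name. Single-point energies on the saddle point and the minima give a barrier of 32.3 kcal/mol in electronic energy above the separated molecules at M06-2X/def2-TZVP//B3LYP-D3(BJ)/def2-SVP in the gas phase. For the two sides of the step, the same level has a reaction energy in electronic energy between the separate, relaxed molecules of the two sides at M06-2X/def2-TZVP//B3LYP-D3(BJ)/def2-SVP in the gas phase that comes to -12.8 kcal/mol. How far does that barrier sit from the one at the geometry's own level? In electronic energy in the gas phase, the change from B3LYP-D3(BJ)/def2-SVP to M06-2X/def2-TZVP//B3LYP-D3(BJ)/def2-SVP raises the barrier, counted from the separated molecules, by 8.8 kcal/mol.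

Now the last level, on the same structures. Its energies yield a barrier of 33.8 kcal/mol in electronic energy above the separated molecules at ωB97M-V/def2-TZVP//B3LYP-D3(BJ)/def2-SVP in the gas phase. The two sides of the step then stand at a reaction energy in electronic energy between the separate, relaxed molecules of the two sides at ωB97M-V/def2-TZVP//B3LYP-D3(BJ)/def2-SVP in the gas phase that comes to -11.3 kcal/mol. And the distance from the geometry's own level? In electronic energy in the gas phase, the change from B3LYP-D3(BJ)/def2-SVP to ωB97M-V/def2-TZVP//B3LYP-D3(BJ)/def2-SVP raises the barrier, counted from the separated molecules, by 10.2 kcal/mol.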